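We put the molecule on the board: `C([C@@H](N)C(O)=O)NC(c1[nH]c2cc[cH:10][c:9](-[c:8]3[c:12]([N:7]([CH3:4])C)[cH:6]cc[cH:11]3)[c:3]2[cH:2]1)=O`. We begin at the acid end, a carboxylic acid on a stereocentre that also carries an amino group. From there a methylene leads to an amide nitrogen, and the amide carbonyl sits on the pyrrole ring of an indole, on the carbon beside the ring nitrogen. The neighbouring pyrrole carbon carries H2 and is bonded to C3, a fusion atom. Crossing into the benzene half of the indole, we reach C9, bonded to C3 and C10. From C9 the single bond C8-C9 leads to a benzene ring, and that ring carries a dimethylamino group, with N7 holding C4 and a second methyl. The origin of the energies and structures is OrbMol v2 (a neural network potential). We leave the amide tail at the edge of the board and put our finger on the bond joining the rings. The motion is the passage of two linked aromatic rings through a common plane. Around C8-C9, C11 bears a hydrogen, C12 bears a nitrogen substituent, C10 bears a hydrogen and C3 belongs to a fused ring.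

The drawing leaves us with questions. Which atoms meet as the rings pass? How far does the twist travel? What happens at each edge, and does the joint stretch? Does the dimethylamino group stay still? What does the trip cost, and does the end sit apart from the start in energy?

Going through the plane brings C12 past C10 and C11 past C3. The twist about C8-C9 runs from about 55° through 2° at the top of the barrier to about 55°. At the top of the barrier the dihedral angle C12-C8-C9-C3 comes to 177°. Where C12 passes C10, N7···H10 closes to 2.05 Å at the top of the barrier. On the edge where C11 faces C3, the closest contact at the top of the barrier is H11···H2 at 1.71 Å. C8-C9 goes from 1.49 Å through 1.51 Å at the top of the barrier to 1.49 Å. N7-C12 turns as well on the way. The potential imitates ωB97M-V with def2-TZVPD. Now we turn from shapes to the energies of the three points. The scale is gas-phase electronic energy, from the starting form. The passage costs a barrier of 13.3 kcal/mol. The barrier comes from one initial conformer. The end minus the start is 0.0 kcal/mol, too little to call one the lower. The passage with C12 facing C3 was not computed.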